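`CO[C@@H:4]1[CH:1]=[C:7](C(F)(F)F)[O:8]1`

Between unbonded atoms no bond has to be made, and the one bond to be broken is O8-C4, as you read off `CO[C@@H:4]1[CH:1]=[C:7](C(F)(F)F)[O:8]1>>CO/[CH:4]=[CH:1]/[C:7](C(F)(F)F)=[O:8]`. The step drawn here, read from left to right, is a four-electron ring opening of a 2H-oxete.

What do you have on the left? A four-membered ring of three carbons and one oxygen, with a methoxy group and a trifluoromethyl group on its carbons. Go round it with the labels. C4 is the saturated ring carbon: it carries the methoxy group and one hydrogen, it is bonded to C1 and to the ring oxygen O8, and it is drawn as a stereocentre. C1 carries one hydrogen and is joined by the ring double bond to C7. C7 carries the trifluoromethyl group and closes the ring through its single bond to O8.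

Which bond is lost outright? O8-C4 breaks, and it is the one bond of the four that disappears from the drawing. And the other three? They link the same pairs of atoms on both sides and differ in order. C7-C1 drops to a single bond. C1-C4 rises to a double bond. O8-C7 rises to a double bond.

What is new on the right? An open chain, with a carbon-carbon double bond between C1 and C4, drawn trans, and a carbonyl group at C7, with O8 as its oxygen. And the two groups on the chain? You find the methoxy group on C4 and the trifluoromethyl group on C7, and none of their bonds stands among the four that change.

Both barriers count from the reactant at its lowest located minimum, at B3LYP-D3(BJ)/def2-SVP in the gas phase, with geometries and harmonic frequencies of that level; in this class one molecule passes through the saddle point. The energy that vibrations keep at absolute zero, the zero-point energy, differs between starting point and saddle point: that difference is added. A correction of -1.1 kcal/mol leads from 8.6 kcal/mol in electronic energy to 7.5 kcal/mol with zero-point energy. In the 212 reactions counted for this class the median correction is -1.8 kcal/mol, four in five from -2.0 kcal/mol to -1.3 kcal/mol. Taking 1.8 kcal/mol off the electronic barrier of each of these reactions gave the one with zero-point energy to within 0.5 kcal/mol in at least four cases in five: the margin to keep. 8.6 kcal/mol less 1.8 kcal/mol leaves 6.8 kcal/mol; computed: 7.5 kcal/mol; the gap, 0.7 kcal/mol, lies outside the margin.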